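On seeing `[H]/N=[C:8](/[CH:2]=C)[NH:9][C:3](N)=O` drawn next to `C=[CH:2][C:3](N)=O` and `N=[C:8]=[NH:9]`, the forecaster thought of four atoms, C2, C8, N9 and C3, squeezed into a small ring at the transition state. The forecaster reasoned that such a ring gives poor orbital overlap where a carbon-carbon sigma bond has to be given up, and that the barrier should therefore be costly. Three things were expected to take some of the edge off. The forecaster argued that C3 is an acyl-type carbon with an empty orbital ready to accept electron density. It reasoned that the pi system at C2 could help the bridging. It thought that the amino group left on C3 would steady the carbamoyl fragment as N9-C3 stretches.

On the two breaking bonds the forecaster judged N9-C3 to be the weaker and more polarisable one. It expected that bond to be strongly stretched at the transition state, with the carbamoyl carbon bridging between N9 and C2. The forecaster thought C8-C2 would be clearly stretched too, but to a smaller degree, since C2 should stay anchored while it picks up C3. With both breaking bonds pictured as well beyond their reactant lengths, the forecaster concluded that the transition state would be late.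

What the drawn structures themselves say is short. In the reactant C8 carries the vinyl carbon C2 and the nitrogen N9, and N9 carries the carbamoyl carbon C3. In the products C2 is bonded to C3 in one molecule, and C8 and N9 sit in the other. Between the two pictures C3-C2 forms, C8-C2 breaks and N9-C3 breaks, and the reacting atoms make a ring of four atoms at the saddle point.

The RGD1 data set gives the saddle point and the energies: electronic energies at B3LYP-D3/TZVP in the gas phase, each side as the set optimised it, each molecule on its own. Ours, on the set's geometries, are the bond orders (Wiberg, IAO basis) and the IAO charges, at B3LYP-D3(BJ)/def2-SVP. The set assigned the saddle point to this reaction with a trained classifier, and it reports no path followed from it at a DFT level.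

Take the geometry of that ring bond by bond. The carbon-carbon bond that is given up appears as C8-C2 at 1.89 Å at the transition state, and the forecast of 1.90 Å for C8-C2 was 0.01 Å too long, which counts as a hit. The bond from nitrogen to the carbamoyl carbon appears as N9-C3 at 1.68 Å. On that distance, the forecast of 2.10 Å for N9-C3 was 0.42 Å too long. The new bond shows C3-C2 at 1.75 Å, and C8-C2 at the transition state, 1.89 Å, is longer than C3-C2, 1.75 Å.

The bond orders describe the same picture in another currency: the bond order of C8-C2 at the transition state, 0.44, is smaller than that of N9-C3, 0.60. Alongside these the ring has a C3-C2 bond order of 0.63 at the transition state and an N9-C8 bond order of 1.44. Expressed as shares of each bond's change, C3-C2 stands at 63% of its change in bond order, C8-C2 stands at 56% of its change in bond order, and N9-C3 stands at 45% of its change in bond order. For the new bond and the nitrogen-carbon bond, C3-C2 is further along than N9-C3 at the transition state. On average the three forming and breaking bonds stand at 55% of their change in bond order at the transition state. As for where the saddle point lies between the two sides, the blind forecast that the transition state would be late does not hold: this is a central transition state.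

Now the energies. For the step as drawn the data set has a 20.0 kcal/mol reaction energy. The way back has a 71.5 kcal/mol reverse barrier above the separate products. The forward climb comes out as a 91.6 kcal/mol barrier above the reactant; the blind forecast of 85.0 kcal/mol for the barrier was 6.6 kcal/mol too low.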